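`O=c1o[cH:7][cH:1][cH:4][c:9]1F.C[Si](C)(C)[C:5]#[CH:2]>>C[Si](C)(C)[C:5]1=[CH:2][C@H:7]2OC(=O)[C@:9]1(F)[CH:4]=[CH:1]2`

`O=c1o[cH:7][cH:1][cH:4][c:9]1F.COc1ccc([C:5]#[CH:2])cc1>>COc1ccc([C:5]2=[CH:2][C@H:7]3OC(=O)[C@:9]2(F)[CH:4]=[CH:1]3)cc1`

As drawn, from left to right, either reaction is a Diels-Alder reaction of a 2-pyrone with an alkyne.

Same in both: the fluorinated pyrone and the way it is joined to the alkyne. The pyrone is a six-membered ring with one oxygen in it and a carbonyl carbon beside that oxygen. Going round from the ring oxygen: C7, C1, C4, C9, then back to the carbonyl carbon. C7 carries a hydrogen, and C9 carries the fluorine. As drawn, C1-C7 and C9-C4 are the double bonds of the diene. The other partner is a terminal alkyne in each case: C5 is the substituted carbon, C2 the end carbon with its hydrogen.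

Two bonds form: C9-C5 and C7-C2. No bond breaks as drawn. C9-C4 and C1-C7 drop to single bonds, C4-C1 rises to a double bond, and C5-C2, triple in the alkyne, is a double bond in the product.

The one change is the group on C5, an atom that gains a bond. In the trimethylsilyl member, silicon sits directly on C5 and carries three methyl groups. In the 4-methoxyphenyl member, a benzene ring sits on C5 through one ring carbon, with the methoxy group on the ring carbon opposite, further off from the reacting atoms.

Each product is a bridged bicyclic lactone. C7 and C9 are the bridgeheads, joined by three two-atom bridges: the ring oxygen with the carbonyl carbon, C1 with C4, and C2 with C5.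

Gaps of 1.0 kcal/mol or less are left uncalled; the two barriers have the same kind of zero: the separated molecules; every barrier below is an electronic energy in the gas phase; one set of geometries, from B3LYP-D3(BJ)/def2-SVP, serves both levels.

The trimethylsilyl member's barrier stands at 12.7 kcal/mol and the 4-methoxyphenyl member's at 13.7 kcal/mol at B3LYP-D3(BJ)/def2-SVP, a gap of 1.0 kcal/mol: too close to call.

The barriers at ωB97M-V/def2-TZVP are 19.3 kcal/mol for the trimethylsilyl member and 20.7 kcal/mol for the 4-methoxyphenyl member; the gap is 1.4 kcal/mol, and the lower barrier is the trimethylsilyl member's.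

Going from B3LYP-D3(BJ)/def2-SVP to ωB97M-V/def2-TZVP, the barrier of the trimethylsilyl member moves by +6.6 kcal/mol, that of the 4-methoxyphenyl member by +7.0 kcal/mol; taken as the 4-methoxyphenyl member's barrier less the trimethylsilyl member's, the gap is +1.0 kcal/mol at B3LYP-D3(BJ)/def2-SVP and +1.4 kcal/mol at ωB97M-V/def2-TZVP, a move of 0.4 kcal/mol.

Taking the counted pairs of the class together, 533 pairs of 315 reactions, a single barrier moves by a median of 4.6 kcal/mol, the gap of a pair by a median of 0.6 kcal/mol, signs left aside; eight of ten gaps stay within 1.4 kcal/mol; 344 of the pairs have a gap that is called at B3LYP-D3(BJ)/def2-SVP: at ωB97M-V/def2-TZVP the order is kept in 251 of these, turned round in 14 and too close to call in 79; the count takes in this pair too.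

If a further pair of this class is in question, the gap at B3LYP-D3(BJ)/def2-SVP carries over to ωB97M-V/def2-TZVP as it is, within 1.4 kcal/mol in eight cases of ten; against a gap's 0.6 kcal/mol, a barrier's own median move is 4.6 kcal/mol: twice as much or more; none of these numbers says how accurate either level is.

This pair's own move of the gap, 0.4 kcal/mol, lies within the 1.4 kcal/mol that covers eight cases of ten; at B3LYP-D3(BJ)/def2-SVP the two are too close to call; at ωB97M-V/def2-TZVP the trimethylsilyl member has the lower barrier.

How often such an estimate holds was counted on some computed cases of the class; for further cases it may hold less often.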